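`O=[C:1]1[CH2:2][C:9](c2ccc(F)cc2)=[C:8](C(F)(F)F)[CH2:4][O:5]1`

Both reactants are six-membered cyclic esters with a trifluoromethyl group on the ring double bond. In both, C2-C1 breaks and C4-O5 breaks, carbon dioxide leaves and a diene remains. C2-C9 and C8-C4 rise to double bonds, O5-C1 rises to a double bond, and C9-C8 drops to a single bond. For the 4-fluorophenyl member the step runs `O=[C:1]1[CH2:2][C:9](c2ccc(F)cc2)=[C:8](C(F)(F)F)[CH2:4][O:5]1>>O=[C:1]=[O:5].Fc1ccc([C:9](=[CH2:2])[C:8](C(F)(F)F)=[CH2:4])cc1`.

What differs is one group, on C9: 4-fluorophenyl in `O=[C:1]1[CH2:2][C:9](c2ccc(F)cc2)=[C:8](C(F)(F)F)[CH2:4][O:5]1`, cyanomethyl in `N#CC[C:9]1=[C:8](C(F)(F)F)[CH2:4][O:5][C:1](=O)[CH2:2]1`. C9 is itself a reacting atom, with its bonds to C2 and C8 both changing. Does that exchange move the barrier at all, and in which direction? Do the two breaking bonds stand in the same relation at each saddle point? Does the step end at the same energy? None of this can be read from the drawing alone, so each question has to wait for its number.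

The energies need a common footing: what follows is electronic energy at ωB97M-V/def2-TZVP on geometries from B3LYP-D3(BJ)/def2-SVP in the gas phase wherever nothing else is named, with each barrier counted from the reactant at its lowest located minimum. On that footing, from the cyanomethyl member to the 4-fluorophenyl member the barrier in electronic energy above the reactant at its lowest located minimum at ωB97M-V/def2-TZVP//B3LYP-D3(BJ)/def2-SVP in the gas phase goes down by 1.9 kcal/mol, from 45.6 kcal/mol to 43.7 kcal/mol.

Two barriers still leave open what the bonds are doing at the saddle point. That takes a measure of its own: charges are IAO charges and bond orders are Wiberg bond orders in the IAO basis, at B3LYP-D3(BJ)/def2-SVP.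

C2 is bonded to C9. The breaking bond to ask about is C2-C1, then C4-O5. Does one of them stand further along in one member and the reverse hold in the other? At the transition state of the 4-fluorophenyl member, C4-O5 is further along than C2-C1. For the other group, at the transition state of the cyanomethyl member, C2-C1 is less advanced than C4-O5.

How evenly do the bonds change overall? The synchronicity at the transition state of the 4-fluorophenyl member, 0.65, is smaller than that at the transition state of the cyanomethyl member, 0.78. And what of the amount of change, and the charges on the carbons at the broken bonds? The two members are about the same in the mean share of their change in bond order that the two breaking bonds have made, the charge on C2, the charge on C4 and the charge on C1, all at the transition state. Where on the path does the saddle point sit? The transition state is central in both members.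

That leaves the oxygen. O5 parts from C4 and ends in carbon dioxide. What charge does it carry on the way? The optimised structures show a charge of -0.43 e on O5 at the transition state of the 4-fluorophenyl member beside a charge of -0.41 e on O5 at the transition state of the cyanomethyl member.

Where does the step end, relative to the reactant? The reaction energy in electronic energy between the separate, relaxed molecules of the two sides at ωB97M-V/def2-TZVP//B3LYP-D3(BJ)/def2-SVP in the gas phase for the cyanomethyl member, 0.3 kcal/mol, and that for the 4-fluorophenyl member, 1.2 kcal/mol, are about the same.

And the barriers from the method that produced the geometries? The barrier in electronic energy above the reactant at its lowest located minimum at B3LYP-D3(BJ)/def2-SVP in the gas phase for the cyanomethyl member, 40.3 kcal/mol, is higher than that for the 4-fluorophenyl member, 37.7 kcal/mol.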